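The (methoxycarbonyl)methyl member is drawn as `COC(=O)C[C:3]#[N+:8][S-:7].CS[C:5](C)=[CH2:1]>>COC(=O)C[C:3]1=[N:8][S:7][C@@:5](C)(SC)[CH2:1]1`, and the propyl member as `CCC[C:3]#[N+:8][S-:7].CS[C:5](C)=[CH2:1]>>CCC[C:3]1=[N:8][S:7][C@@:5](C)(SC)[CH2:1]1`. The two reactions shown share their class: either one, taken from left to right as drawn, is a 1,3-dipolar cycloaddition of a nitrile sulfide to an alkene. The single change between the two members is the group on C3: a (methoxycarbonyl)methyl group in the one, a propyl group in the other. Each left-hand side holds two molecules. One is the nitrile sulfide, with a triple bond C3-N8, a positive formal charge on N8 and a negative formal charge on S7. The other, common to both members, is an alkene whose C5 bears a methyl group and a methylsulfanyl group and whose C1 is a methylene end. Each right-hand side holds one molecule, built on a five-membered ring. Its atoms run in the order C3, N8, S7, C5, C1. For both members, the new bonds are C3-C1 and S7-C5. C3-N8 is drawn triple on the left-hand side and double on the right-hand side, C1-C5 drops to a single bond, and the formal charges on N8 and S7 are gone. No bond between these atoms is lost entirely. The changed group stands on C3 on both sides, and C3 is an atom whose bonds change. A methylene carbon of the group is bonded directly to C3 in each member. In the (methoxycarbonyl)methyl member, that methylene carbon separates the ester group from C3. Right-hand side less left-hand side, taken between the separate, relaxed molecules of the two sides: that is either member's reaction energy; reactants and products keep the structures optimised at B3LYP-D3(BJ)/def2-SVP, at whichever level their energy is computed; gas phase and electronic energy are common to the four reaction energies; two reaction energies within 1.0 kcal/mol of each other are too close to call; otherwise the more negative one is named as the lower. The (methoxycarbonyl)methyl member has a reaction energy of -48.7 kcal/mol at B3LYP-D3(BJ)/def2-SVP, the propyl member one of -44.7 kcal/mol, so that the (methoxycarbonyl)methyl member lies 4.0 kcal/mol lower. The reaction energies at B3LYP-D3(BJ)/def2-TZVP are -44.4 kcal/mol (the (methoxycarbonyl)methyl member) and -40.4 kcal/mol (the propyl member); the (methoxycarbonyl)methyl member's reaction energy is the lower of the two, by 4.0 kcal/mol. On paper, the propyl member's reaction forwards and the (methoxycarbonyl)methyl member's backwards add up to an exchange, whose energy is the propyl member's reaction energy less the (methoxycarbonyl)methyl member's. The shifts from B3LYP-D3(BJ)/def2-SVP to B3LYP-D3(BJ)/def2-TZVP are +4.3 kcal/mol (the (methoxycarbonyl)methyl member) and +4.3 kcal/mol (the propyl member): the difference stays at +4.0 kcal/mol, the same to the tenth. For 1,131 pairs from 621 reactions of the class, a pair's difference changes by a median of 0.5 kcal/mol, against 3.6 kcal/mol for a reaction energy alone, both as sizes; in eight pairs out of ten the change is 1.1 kcal/mol or less; for the 879 pairs that can be ranked at B3LYP-D3(BJ)/def2-SVP, the ranking at B3LYP-D3(BJ)/def2-TZVP is the same in 820, reversed in none and too close to call in 59; this pair was itself counted. In the case of one more pair from this class, carry the difference at B3LYP-D3(BJ)/def2-SVP over unchanged; eight times out of ten the difference at B3LYP-D3(BJ)/def2-TZVP lies within 1.1 kcal/mol of that; of the 879 ranked pairs the ranking survives in 820; one reaction energy alone shifts by 3.6 kcal/mol in the median, at least double the 0.5 kcal/mol of a difference; the 1.1 kcal/mol reflects how the differences scatter, not how accurate either level is. In this pair the difference is the same to the tenth at both settings, within the rule's 1.1 kcal/mol; the ranking is the same both times: the (methoxycarbonyl)methyl member lies lower at B3LYP-D3(BJ)/def2-SVP and at B3LYP-D3(BJ)/def2-TZVP.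

How often such an estimate holds was counted on some computed cases of the class; for further cases it may hold less often.

With the geometries unchanged, a better level, ωB97M-V/def2-TZVP, gives reaction energies of -54.9 kcal/mol for the (methoxycarbonyl)methyl member and -50.4 kcal/mol for the propyl member.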